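Which bonds change in the step `COC[C:2](=[O:9])[Si:8](C)(C)C>>COC[C:2][O:9][Si:8](C)(C)C`, and between which labelled atoms? As drawn, the carbonyl carbon C2 of the reactant `COC[C:2](=[O:9])[Si:8](C)(C)C` carries three groups: O9 through a double bond, Si8 with its three methyl groups, and a methylene group whose other bond goes to the oxygen of a methoxy group. As drawn, from left to right, this step is a 1,2-shift of silicon from carbon to oxygen in an acylsilane. Si8-O9 forms and Si8-C2 breaks: Si8 passes from C2 to O9. C2-O9 drops to a single bond. In the product `COC[C:2][O:9][Si:8](C)(C)C`, O9 stands between C2 and Si8, and C2 is a carbene carbon, bonded to O9 and the methylene carbon alone, with no hydrogen on it. Every barrier here is an electronic energy at B3LYP-D3(BJ)/def2-SVP; every barrier is taken from the reactant at its lowest located minimum; every structure stays as optimised in the gas phase; a solvent model changes the energy alone. This step has a barrier of 39.7 kcal/mol in the gas phase and one of 40.3 kcal/mol in a conductor-like polarizable continuum model of acetonitrile: a change of +0.6 kcal/mol. With 105 steps of this class counted, a median shift of +1.0 kcal/mol is found, and a span of +0.2 kcal/mol to +1.7 kcal/mol for eight of ten; this step is one of the counted; it lies within that span. Where a further step of this class comes in, the barrier in the gas phase plus 1.0 kcal/mol serves as the estimate of the one in the conductor-like model of acetonitrile, plus or minus 0.8 kcal/mol (so far does the span reach from its median); the margin takes up the spread of the shift: how near a continuum model comes to a real solvent is another matter; the margin of this class is larger than half of its median shift (0.8 kcal/mol against 1.0 kcal/mol): in eight of ten counted steps the barrier shifts the same way, by +0.2 kcal/mol at one end and +1.7 kcal/mol at the other. Carried out on this step, the rule gives 39.7 kcal/mol plus 1.0 kcal/mol, that is 40.7 kcal/mol; the calculation in the conductor-like model of acetonitrile gives 40.3 kcal/mol, and that leaves 0.4 kcal/mol, inside the margin; had nothing been added, 0.6 kcal/mol would lie between the two. On the same geometries the more reliable ωB97M-V/def2-TZVP gives this step a gas-phase barrier of 32.1 kcal/mol.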